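What has to happen to the bonds in `C[N@+:3](c1ccc([N+](=O)[O-])cc1)([CH2:8][C:9]#[CH:2])[O-:1]>>C[N:3](c1ccc([N+](=O)[O-])cc1)[O:1][CH:2]=[C:9]=[CH2:8]`?

The bond to make is C2-O1, and the bond to break is C8-N3. The step drawn here, read from left to right, is a [2,3] shift of propargylamine N-oxides to O-allenyl hydroxylamines.

Start with the left side. The reactant is a propargylamine N-oxide. Its nitrogen N3 bears a formal positive charge and has four partners: the oxygen O1, which bears a formal negative charge; a methyl group; a benzene ring with a nitro group para to N3; and a propargyl chain. That chain runs from the methylene carbon C8, bonded to N3, through C9 to the terminal carbon C2, which bears one hydrogen. C2 and C9 are joined by a triple bond, and C8 and C9 by a single bond. Read along the connections, the reacting atoms form the open chain O1, N3, C8, C9, C2, whose two ends are unbonded on this side.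

Now the right side. The product is an O-allenyl hydroxylamine. N3 carries no formal charge here and has three partners: the methyl group, the ring and O1. O1 also carries no formal charge, and it has two single bonds, one to N3 and one to C2. C2 bears O1 and its hydrogen, and it is joined to C9 by a double bond. C8-C9 rises to a double bond. C9 has no hydrogen and stands between the two double bonds. C8 is now a terminal methylene carbon with two hydrogens. The three-carbon unit is attached through C8 on the left side and through C2 on the right side.

All energies are electronic energies in the gas phase; the two levels differ in how the energy is computed, not in the structures: the geometries are those of B3LYP-D3(BJ)/def2-SVP; by reaction energy is meant the difference between the reactant and the product, each at its lowest located minimum. This step's reaction energy reads -30.7 kcal/mol at B3LYP/def2-SVP and -28.3 kcal/mol at B3LYP-D3(BJ)/def2-SVP: a shift of +2.4 kcal/mol. For this class (36 counted steps), the shift has its median at +2.6 kcal/mol; +0.5 kcal/mol to +3.1 kcal/mol holds eight of ten; among those counted, this step lies inside that span. With a further step of this class in hand, the estimate of the reaction energy at B3LYP-D3(BJ)/def2-SVP is the value at B3LYP/def2-SVP plus 2.6 kcal/mol, usually to within 2.1 kcal/mol, that span's farthest reach from its median; what the margin covers is the shift's spread among the counted steps, not the error of either level; in this class the margin exceeds half of the median shift (2.1 kcal/mol against 2.6 kcal/mol): eight of ten counted steps shift the same way, by anything from +0.5 kcal/mol to +3.1 kcal/mol, so the rule gives the direction rather than the size. On this step: -30.7 kcal/mol plus 2.6 kcal/mol gives -28.1 kcal/mol; the value computed at B3LYP-D3(BJ)/def2-SVP is -28.3 kcal/mol, a gap of 0.2 kcal/mol, inside the margin; if the 2.6 kcal/mol is left out, the gap comes to 2.4 kcal/mol.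

How often such an estimate holds was counted on some computed cases of the class; for further cases it may hold less often.

This step's reaction energy is better taken from ωB97M-V/def2-TZVP, which on the same geometries gives -20.1 kcal/mol.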